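Start with the reaction as drawn, and read off which groups sit on the reacting atoms: `[CH:4]#[N+:9][NH-:3].O=S(=O)(c1ccc(Cl)cc1)[C:1]#[N:6]>>O=S(=O)(c1ccc(Cl)cc1)[c:1]1[nH:3][n:9][cH:4][n:6]1`. The step drawn here, read from left to right, is a 1,3-dipolar cycloaddition of a nitrile imine to a nitrile. What do you see on the left? The molecule `[CH:4]#[N+:9][NH-:3]` is the nitrile imine, a chain of three heavy atoms. C4 is joined to N9 by a triple bond, and N9 to N3 by a single bond. N9 bears the formal positive charge and N3 the formal negative charge. Each end of the chain, C4 and N3, carries one hydrogen and no other substituent. And its partner? The molecule `O=S(=O)(c1ccc(Cl)cc1)[C:1]#[N:6]` is a sulfonyl cyanide: in its cyano group, C1 is triple-bonded to N6, and C1 is bonded to sulfur. That sulfur holds two oxygens by double bonds and a phenyl ring with chlorine para to the sulfur. N6 is terminal, with no substituent at all. Which atoms meet? The labels pair them: C4 with N6, and N3 with C1. Two bonds are new on the product side, C4-N6 and N3-C1, and no pair of bonded atoms comes apart. What stands on the right? The molecule `O=S(=O)(c1ccc(Cl)cc1)[c:1]1[nH:3][n:9][cH:4][n:6]1` is a triazole, a five-membered ring of two carbons and three nitrogens. C1 lies between N3 and N6, and C4 between N9 and N6. C1 bears the sulfonyl group, while N6 and N9 carry no hydrogen. C4-N9 and N6-C1, the triple bonds of the left side, are ring bonds here, and the product has no formal charges. All energies are electronic energies in the gas phase; the geometries come from B3LYP-D3(BJ)/def2-SVP and stay the same at both levels; by reaction energy is meant the difference between the separate, relaxed molecules of the two sides. For this step the calculation gives a reaction energy of -87.8 kcal/mol at B3LYP/def2-SVP and of -92.8 kcal/mol at B3LYP-D3(BJ)/def2-SVP: the reaction energy shifts by -5.0 kcal/mol. For this class (63 counted steps), the median shift is -6.2 kcal/mol, with eight of ten between -7.2 kcal/mol and -4.5 kcal/mol; among those counted, this step lies inside that span. For a further step in this class, its reaction energy at B3LYP/def2-SVP less 6.2 kcal/mol stands for the one at B3LYP-D3(BJ)/def2-SVP, give or take 1.7 kcal/mol, as far as that span reaches from the median; that margin is on the change of level alone. For this step the rule yields -87.8 kcal/mol less 6.2 kcal/mol, that is -94.0 kcal/mol; the calculation at B3LYP-D3(BJ)/def2-SVP has -92.8 kcal/mol; the two values lie 1.2 kcal/mol apart, inside the margin.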